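Which atoms in this step change partners, and what sits on each of them?

Let us read the drawing, starting with the groups on the reacting atoms: `C[S@+:1]([CH2-:3])[CH2:5][CH:9](c1ccco1)c1ccco1>>C[S:1][CH3:3].c1coc([C:9](c2ccco2)=[CH2:5])c1`. As drawn, from left to right, this step is an alpha',beta elimination of a free sulfonium ylide over five centres, the ylide carbon taking the beta hydrogen, giving an alkene and a sulfide.

The left side is one molecule, the sulfonium ylide `[CH2-:3][S@@+:1](C)[CH2:5][CH:9](c1ccco1)c1ccco1`. Its sulfur, S1, carries the formal positive charge and three carbon groups: a methyl group, the methylene carbon C3 and the methylene carbon C5. S1 is drawn as a stereocentre. C3 carries the formal negative charge and two hydrogens. C5 is bonded to S1 on one side and to C9 on the other. C9 holds the hydrogen H9 and two furan rings, each attached through the ring carbon next to the ring oxygen.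

The right side holds two neutral molecules. One is the sulfide `C[S:1][CH3:3]`, in which S1 carries two methyl groups, and C3 is one of them, with the former H9 as its third hydrogen. The other is the alkene `[CH2:5]=[C:9](c1ccco1)c1ccco1`, in which C5 is a terminal methylene group and C9 carries both furan rings and has lost its hydrogen.

At the transition state, the reacting atoms S1, C3, H9, C9 and C5 form a ring of five atoms. On the product side, the H9-C3 bond is new. The H9-C9 bond is gone, as H9 passes from C9 to C3. The C5-S1 bond breaks as well, and C9-C5 rises to a double bond. Neither formal charge remains on the right side.

Both levels are run on one set of geometries, from B3LYP-D3(BJ)/def2-SVP; the energies are electronic, in the gas phase; a reaction energy is the difference between the separate, relaxed molecules of the two sides. At B3LYP-D3(BJ)/def2-SVP this step's reaction energy is -40.3 kcal/mol; at ωB97M-V/def2-TZVP it is -35.6 kcal/mol; the shift is +4.7 kcal/mol. Over 50 counted steps of this class, shifts run from +0.4 kcal/mol to +4.4 kcal/mol in eight cases of ten, with a median of +3.0 kcal/mol; this step is among those counted and lies over that span. Given a further step of the class, its reaction energy at B3LYP-D3(BJ)/def2-SVP plus 3.0 kcal/mol stands for the one at ωB97M-V/def2-TZVP, with a margin of 2.6 kcal/mol, as far as that span reaches from the median; what the margin covers is the shift's spread among the counted steps, not the error of either level. Applied to this step, the rule turns -40.3 kcal/mol into -37.3 kcal/mol (plus 3.0 kcal/mol); at ωB97M-V/def2-TZVP the calculation gives -35.6 kcal/mol, a gap of 1.7 kcal/mol, inside the margin; since the margin is the span's longer side, a step beyond the end nearer the median can still lie inside it.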